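We begin with what sits on the reacting atoms, and we take the drawing slowly: `N#Cc1cccc([N:9]=[N+:4]=[N-:8])c1.c1coc([C:1]#[CH:6])c1>>N#Cc1cccc(-[n:9]2[n:4][n:8][cH:6][c:1]2-c2ccco2)c1`. On the left, N9 carries an aromatic ring with a cyano group in the meta position, and the chain runs from N9 through N4 to N8. The drawing puts a formal positive charge on N4 and a formal negative charge on N8. In the other partner, C1 and C6 share a triple bond; C1 carries a furan ring at the ring carbon next to oxygen, and C6 carries a hydrogen.

The step drawn here, read from left to right, is a 1,3-dipolar cycloaddition of an azide to an alkyne.

On the right we find a five-membered ring of three nitrogens and two carbons, with no formal charges drawn. Let us read off the connections. N9 now holds C1, N8 now holds C6, and N4 sits between N9 and N8. C1 keeps its furan ring, C6 keeps its hydrogen, and N9 keeps its aromatic ring. Two bonds form, N9-C1 and N8-C6. The cyano group and the furan ring take part in neither of them.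

Before we follow the path, we fix our terms. The level is B3LYP-D3(BJ)/def2-SVP in the gas phase, the energies are given in electronic energy and a barrier is counted from the complex of the two partners, unless something else is named. Likewise, charges are IAO charges and bond orders are Wiberg bond orders in the IAO basis.

Let us put our eyes on N9 and C1, and on N8 and C6, at a point of the path: once 25% of the stretch of the path in which the bonds change lies behind, the electronic energy at B3LYP-D3(BJ)/def2-SVP in the gas phase has come to 20.7 kcal/mol above the complex of the two partners; N9-C1 measures 2.36 Å (bond order 0.19), N8-C6 measures 2.06 Å (0.35). Where does the transition state lie? The transition state comes at 26% of the stretch of the path in which the bonds change. How high does it stand? The climb comes out as a 20.7 kcal/mol barrier in electronic energy above the complex of the two partners at B3LYP-D3(BJ)/def2-SVP in the gas phase. Next to it stands a 25.5 kcal/mol barrier in electronic energy above the complex of the two partners at ωB97M-V/def2-TZVP//B3LYP-D3(BJ)/def2-SVP in the gas phase.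

The path has a single stage. Do the two new bonds change together or one after the other? Along the path N9-C1 lags behind N8-C6. N8-C6 has made half of its change by 42% of the stretch of the path in which the bonds change, and N9-C1 has made half of its change by 63% of that stretch.

We look at N9-C1 and N8-C6 once again: once 97% of the stretch of the path in which the bonds change lies behind, the electronic energy at B3LYP-D3(BJ)/def2-SVP in the gas phase has come to 43.5 kcal/mol below the complex of the two partners; N9-C1 measures 1.50 Å (bond order 1.10), N8-C6 measures 1.37 Å (1.30). The point at 97% of that stretch is not the path's end: its energy stands 16.9 kcal/mol above the minimum at the product end of the path. The calculation finds a reaction energy of -60.4 kcal/mol in electronic energy between the minima at the two ends of the path at B3LYP-D3(BJ)/def2-SVP in the gas phase.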